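`C/[N+:8]([CH2-:1])=[CH:3]/[C:6](C)=O.CC(=O)[C:5]#[CH:9]`

We have two molecules on the board. In the azomethine ylide, N8 carries a methyl group and a formal positive charge, and it stands between C1, a methylene end with the formal negative charge, and C3, which holds one hydrogen and an acetyl group whose carbonyl carbon is C6. In the alkyne, C5 carries an acetyl group as well, and C9 is the terminal carbon with its one hydrogen. An acetyl group sits on each of C3 and C5, and C1 and C9 bear none. Drawn out, the step is `C/[N+:8]([CH2-:1])=[CH:3]/[C:6](C)=O.CC(=O)[C:5]#[CH:9]>>CC(=O)[C:5]1=[CH:9][CH2:1][N:8](C)[C@@H:3]1[C:6](C)=O`. The step drawn here, read from left to right, is a 1,3-dipolar cycloaddition of an azomethine ylide to an alkyne.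

Two bonds form, C3-C5 and C1-C9. Each of them joins a carbon of the ylide to a carbon of the alkyne. C5-C9, triple in the alkyne, stands double in the drawn product, and C3-N8, double in the ylide, stands single. The product holds a five-membered ring with one nitrogen in it. Its ring atoms are C1, N8, C3, C5 and C9. The two acetyl groups end up on neighbouring ring atoms, C3 and C5, the methyl group stays on N8, and the hydrogen on C9 stays as well.

We need a common footing for the numbers. The level is B3LYP-D3(BJ)/def2-SVP in the gas phase and the energies are given in electronic energy, unless something else is named; a barrier is counted from the complex of the two partners. Bond orders are Wiberg bond orders in the IAO basis.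

We watch C3-C5 and C1-C9. Once 1% of the stretch of the path in which the bonds change lies behind, the electronic energy at B3LYP-D3(BJ)/def2-SVP in the gas phase has come to 3.1 kcal/mol above the complex of the two partners; C3-C5 measures 2.90 Å (bond order 0.04), C1-C9 measures 2.66 Å (0.09).

Where does the transition state lie? The transition state lies at 22% of the stretch of the path in which the bonds change. How high is the climb to it? The calculation gives a barrier above the complex of the two partners, in electronic energy at B3LYP-D3(BJ)/def2-SVP in the gas phase that comes to 5.6 kcal/mol. Beside it stands a barrier above the complex of the two partners, in electronic energy at ωB97M-V/def2-TZVP//B3LYP-D3(BJ)/def2-SVP in the gas phase that comes to 7.5 kcal/mol. How far have the bond changes come at that saddle point? Judged by how far the bond changes have come at the transition state, 19% on average (under 40% early, over 60% late), the transition state is early; the per cent of the stretch says where it lies on the way, which is another measure. Which of the two new bonds is further on there? At the transition state, C1-C9 is further along than C3-C5.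

Do C1-C9 and C3-C5 change together, or one after the other? Along the path C3-C5 lags behind C1-C9. At what point has each of the two made half of its change? C1-C9 has made half of its change by 34% of the stretch of the path in which the bonds change; C3-C5 has made half of its change by 69% of that stretch. The path runs in one stage.

Back to C3 and C5, and to C1 and C9. Once 51% of the stretch of the path in which the bonds change lies behind, the electronic energy at B3LYP-D3(BJ)/def2-SVP in the gas phase has come to 7.4 kcal/mol below the complex of the two partners; C3-C5 measures 2.51 Å (bond order 0.30), C1-C9 measures 1.67 Å (0.83). From the point at 51% of that stretch the energy has 52.4 kcal/mol yet to fall to the minimum at the product end of the path. The step has a -59.8 kcal/mol reaction energy between the minima at the two ends of the path, in electronic energy at B3LYP-D3(BJ)/def2-SVP in the gas phase.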